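`COC(=O)[C@@]1(CO)C[C@@H:5]2[CH:4]=[N:9][C@@:3]1(C)[N:7]=[N:1]2`

Start with what sits around the reacting atoms. C3 carries a methyl group and is bonded to N9 and N7. Its fourth neighbour is a ring carbon that bears both a methyl ester and a hydroxymethyl group. C5 carries one hydrogen and is bonded to N1, to C4 and to a methylene group that leads back to that ester-bearing carbon. C4 is double-bonded to N9, and N9 is bonded to C3. N7 and N1 are joined by a double bond and span C3 and C5.

As drawn, the step is `COC(=O)[C@@]1(CO)C[C@@H:5]2[CH:4]=[N:9][C@@:3]1(C)[N:7]=[N:1]2>>COC(=O)[C@@]1(CO)C[CH:5]=[CH:4][N:9]=[C:3]1C.[N:1]#[N:7]`.

The step drawn here, read from left to right, is a retro-Diels-Alder loss of dinitrogen from the bicyclic adduct of an azine and an alkene.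

C3-N7 and N1-C5 break, and N7 and N1 leave as dinitrogen. In the ring left behind, C3-N9 rises to a double bond, C5-C4 rises to a double bond and C4-N9 drops to a single bond.

From the structures one would expect a strongly downhill step, since a very stable triple bond is made. The forecaster reasoned that the transition state should therefore come early. The forecaster expected a single passage over one transition state, since the two bonds would break from a common ring. The structure was thought to offer no stable intermediate. The forecaster reasoned that the lone pair of N9 could help the quaternary C3 carry electron deficiency or radical character. C5 was thought to have only allylic conjugation with the imine to offer. C3-N7 should therefore lengthen earlier, with N1-C5 following. The forecaster judged that bridged azo compounds with an unsaturated second bridge would lose dinitrogen fairly easily, and it guessed a barrier from that.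

Now the path itself. To read it, note that unless something else is named, an energy here is an electronic energy at B3LYP-D3(BJ)/def2-SVP in the gas phase, and a barrier is counted from the minimum at the reactant end of the path. By bond order is meant the Wiberg bond order in the IAO basis.

The bonds to watch are C3-N7 and N1-C5. 25% into the stretch of the path in which the bonds change, the electronic energy at B3LYP-D3(BJ)/def2-SVP in the gas phase stands at 6.1 kcal/mol above the minimum at the reactant end of the path; C3-N7 is 1.81 Å long (bond order 0.58), N1-C5 is 1.81 Å long (0.59).

Where does the transition state lie? The transition state comes at 25% of the stretch of the path in which the bonds change. The blind forecast that the transition state would be early holds: judged by how far the bond changes have come at the transition state, 37% on average (under 40% early, over 60% late), the transition state is early; the per cent of the stretch says where it lies on the way, which is another measure.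

How high is the climb? The calculation returns a 9.5 kcal/mol barrier in electronic energy above the minimum at the reactant end of the path at ωB97M-V/def2-TZVP//B3LYP-D3(BJ)/def2-SVP in the gas phase. Beside it stands a 6.1 kcal/mol barrier in electronic energy above the minimum at the reactant end of the path at B3LYP-D3(BJ)/def2-SVP in the gas phase. The blind forecast of 27.0 kcal/mol for the barrier in electronic energy above the minimum at the reactant end of the path at B3LYP-D3(BJ)/def2-SVP in the gas phase came out 20.9 kcal/mol too high.

Do the two carbon-nitrogen bonds go one after the other or as a pair? The blind forecast that C3-N7 would change before N1-C5 along the path does not hold: along the path N1-C5 and C3-N7 change together. C3-N7 reaches half of its change at 34% of the stretch of the path in which the bonds change, and N1-C5 reaches half of its change at 33% of that stretch. On the shape of the path, the blind forecast that the path would run in one stage holds: along the path the bonds change in one stage.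

Stay with C3-N7 and N1-C5 for one point further down the path. 99% into the stretch of the path in which the bonds change, the electronic energy at B3LYP-D3(BJ)/def2-SVP in the gas phase stands at 25.2 kcal/mol below the minimum at the reactant end of the path; C3-N7 is 2.44 Å long (bond order 0.05), N1-C5 is 2.57 Å long (0.05).

At 99% of that stretch the path is not yet at its end: the energy there lies 12.9 kcal/mol above the minimum at the product end of the path. For the whole step the calculation gives a reaction energy in electronic energy between the minima at the two ends of the path at B3LYP-D3(BJ)/def2-SVP in the gas phase that comes to -38.1 kcal/mol.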